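A: On seeing the structures, the forecaster thought of a carbon shift joined to a proton shift. The reactant is `C[CH:1](O)[C:6](N)(C(N)[CH:7]=[O:9])[OH:5]` and the product is `C[CH:1](O)[CH:7](C(N)[C:6](N)=[O:5])[OH:9]`.

B: Read the bonds off for me.

A: In the reactant C1 is bonded to C6, and C6 carries an amino group and the hydroxyl group made of O5 and H5. C7 is the aldehyde carbon, with O9 as its oxygen. Between the two drawings C1-C6 breaks and C7-C1 forms. O5-H5 breaks and O9-H5 forms. C7-O9 drops to a single bond, and C6-O5 rises to a double bond.

B: So C6 becomes an amide carbon and C7 an alcohol carbon. What did the forecaster make of the barrier?

A: The forecaster reasoned that C1 would be bound only weakly to both carbons at the saddle point. It reasoned that C1 would carry some carbanion character there, and that a methyl and a hydroxyl group should support this poorly. The forecaster expected an uncatalysed carbon shift of this kind to demand a lot of energy. It thought that the amide formed in the product should temper the cost somewhat.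

B: And the geometry?

A: The forecaster pictured C1 roughly equally distant from C6 and C7, so the new carbon-carbon bond was expected to be long. The forecaster thought that the hydroxyl group would be largely intact, so its bond to hydrogen should be only slightly stretched. The forecaster judged that making and breaking would each be about equally advanced, and it concluded that the transition state should be central.

B: Now the saddle point itself. Which distances does it show?

A: The calculation gives 2.30 Å for C1-C6 and 1.01 Å for O5-H5 and 2.33 Å for C7-C1 and 1.68 Å for O9-H5 at the transition state. The reacting atoms form a ring of six atoms there.

B: Lengths alone say nothing on shares of change. What do the bond orders mean here?

A: A word on definitions: bond orders are Wiberg bond orders in the IAO basis and charges are IAO charges, at B3LYP-D3(BJ)/def2-SVP on the data set's geometries. For the two carbon-carbon bonds the calculation gives C1-C6 with a bond order of 0.31 at the transition state and C7-C1 with a bond order of 0.29. For the proton it gives O5-H5 with a bond order of 0.70 and O9-H5 with a bond order of 0.15.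

B: How far has each bond come?

A: On the carbon pair: C1-C6 has made 67% of its change in bond order, and C7-C1 has made 31% of its change in bond order. For this pair breaking runs ahead of making, where the forecaster had expected them to be about equally advanced. On the proton pair: O5-H5 has made 13% of its change in bond order, and O9-H5 has made 11% of its change in bond order. O5-H5 and O9-H5 are about equally far along at the transition state.

B: And the average?

A: The calculation finds that on average the four forming and breaking bonds stand at 30% of their change in bond order at the transition state.

B: What of the two carbon-oxygen bonds and the charge on C1?

A: The calculation gives C7-O9 with a bond order of 1.57 and C6-O5 with a bond order of 1.18. It also gives a charge of -0.09 e on C1, beside a charge of 0.38 e on C6 and a charge of 0.20 e on C7.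

B: Then the energies. By which convention?

A: The convention is this: barriers are counted from the reactant as the data set optimised it on its own; unless something else is named they are given in electronic energy, in the gas phase, at B3LYP-D3/TZVP. The RGD1 data set reports no path followed from this saddle point at a DFT level; it assigned the saddle point to this reaction with a trained classifier; the energies, at B3LYP-D3/TZVP, are the set's own, and the bond orders and charges are ours, at B3LYP-D3(BJ)/def2-SVP on the set's geometries. The data set lists this step in the opposite direction: the side told here as the reactant is the one that it lists as the product, and the barrier told here is counted from the data set's own energies of the saddle point and of that side.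

B: How high is the barrier?

A: The calculation gives a 51.2 kcal/mol barrier in electronic energy at B3LYP-D3/TZVP in the gas phase (above the reactant as the data set optimised it on its own).

B: And the two sides against each other?

A: The calculation gives a reaction energy of -23.1 kcal/mol in electronic energy at B3LYP-D3/TZVP in the gas phase (between the molecules of the two sides, each as the data set optimised it on its own). For the way back it gives a 74.2 kcal/mol reverse barrier in electronic energy at B3LYP-D3/TZVP in the gas phase (above the product as the data set optimised it on its own).

B: Take the verdicts item by item. The barrier?

A: On the barrier: the blind forecast of 39.0 kcal/mol for the barrier in electronic energy at B3LYP-D3/TZVP in the gas phase (above the reactant as the data set optimised it on its own) came out 12.2 kcal/mol too low.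

B: The hydroxyl bond?

A: On O5-H5: the blind forecast of 1.15 Å for O5-H5 at the transition state came out 0.14 Å too long, which counts as a hit.

B: The new carbon-carbon bond?

A: On C7-C1: the forecast of 2.20 Å for C7-C1 came out 0.13 Å too short, which counts as a hit.

B: And the position of the transition state?

A: On the position: the blind forecast that the transition state would be central does not hold: the saddle point is early.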